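`CCC(=O)C(C)(C)[c:1]1[n:2][s:7][c:8](=O)[o:4]1>>CCC(=O)C(C)(C)[C:1]#[N+:2][S-:7].O=[C:8]=[O:4]`

`CC(C)(C=O)[c:1]1[n:2][s:7][c:8](=O)[o:4]1>>CC(C)(C=O)[C:1]#[N+:2][S-:7].O=[C:8]=[O:4]`

Each of the two reactions drawn here, read from left to right, is a loss of carbon dioxide from a 1,3,4-oxathiazol-2-one to a nitrile sulfide.

Single change between the two structures: the propanoyl member has a propanoyl group where the formyl member has a formyl group. Everything else in the two drawings is the same. Each reactant is built on a five-membered ring. Going round it: C1, N2, S7, C8, O4, and back to C1. C8 also carries a carbonyl oxygen outside the ring. C1 bears the side chain, a carbon with two methyl groups and the changed group on it. That carbon is bonded directly to C1, so the changed group sits on the atom next to C1, outside the ring, and on no reacting atom itself.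

In both members two ring bonds break: C1-O4 and S7-C8. No bond forms between atoms that were apart. C8-O4 rises to a double bond, and C1-N2 ends as a triple bond. N2-S7 stays in place. One product is carbon dioxide, made of C8, O4 and the carbonyl oxygen. The other is the nitrile sulfide, with a formal positive charge on N2 and a negative one on S7, and the side chain still on C1.

All barriers here are electronic energies in the gas phase; for either member a barrier is the height above the reactant at its lowest located minimum; the energies at both levels rest on the geometries optimised at B3LYP-D3(BJ)/def2-SVP; gaps of 1.0 kcal/mol or less are left uncalled.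

At B3LYP-D3(BJ)/def2-SVP, the propanoyl member has a barrier of 31.9 kcal/mol and the formyl member one of 33.1 kcal/mol: the two lie 1.2 kcal/mol apart, and the propanoyl member has the lower barrier.

The propanoyl member comes to a barrier of 38.6 kcal/mol at ωB97M-V/def2-TZVP, the formyl member to one of 40.0 kcal/mol: the propanoyl member has the lower barrier, by 1.4 kcal/mol.

With the change of level the propanoyl member's barrier moves by +6.7 kcal/mol and the formyl member's by +6.9 kcal/mol: the gap (the formyl member's barrier less the propanoyl member's) goes from +1.2 kcal/mol to +1.4 kcal/mol and so moves by 0.2 kcal/mol.

Over 189 counted pairs, made of 157 reactions of this class, a single barrier moves by a median of 7.5 kcal/mol, the gap of a pair by a median of 0.4 kcal/mol, signs left aside; eight of ten gaps stay within 1.0 kcal/mol; 73 of the pairs have a gap that is called at B3LYP-D3(BJ)/def2-SVP: at ωB97M-V/def2-TZVP the order is kept in 71 of these, turned round in none and too close to call in 2; this pair is one of those counted.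

For a further pair of this class, the gap at B3LYP-D3(BJ)/def2-SVP carries over to ωB97M-V/def2-TZVP as it is, within 1.0 kcal/mol in eight cases of ten; a single barrier is another matter: its median move, 7.5 kcal/mol, is at least twice the gap's, 0.4 kcal/mol; the 1.0 kcal/mol comes from the spread of the gaps' moves and says nothing of the error of either level.

This pair's gap moves by 0.2 kcal/mol, within the allowance of 1.0 kcal/mol; the pair's order holds: the propanoyl member has the lower barrier at B3LYP-D3(BJ)/def2-SVP and at ωB97M-V/def2-TZVP.

How often such an estimate holds was counted on some computed cases of the class; for further cases it may hold less often.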